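Let us put the step on the board and read it slowly: `c1ccc([C:1]#[N+:8][S-:2])cc1.CC[C:9](C)=[CH2:6]>>CC[C@@:9]1(C)[S:2][N:8]=[C:1](c2ccccc2)[CH2:6]1`. What the forecaster thought at first sight was that the left-hand molecule should be a high-energy species that is readily consumed. As drawn, from left to right, this step is a 1,3-dipolar cycloaddition of a nitrile sulfide to an alkene. Partner A is `[S-:2][N+:8]#[C:1]c1ccccc1`, which bears C1, S2 and N8, and partner B is `[CH2:6]=[C:9](C)CC`, which bears C6 and C9.

We read the drawing line by line. In partner A, C1 carries the phenyl ring and a triple bond to N8, N8 carries S2, and the formal charges sit plus on N8 and minus on S2. In partner B, C6 is the methylene end of the double bond and C9 is the other end, bearing a methyl and an ethyl group. Two bonds form, C1-C6 and S2-C9. C6-C9 drops to a single bond, and C1-N8 is drawn double on the right. The product as drawn holds a five-membered ring.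

With that on the board, we can follow the forecaster's thinking toward numbers. The forecaster judged the unactivated alkene a modest partner for the dipole. The forecaster reasoned that a reactive dipole and a modest partner should settle the electronic barrier between them. It reasoned that counting free energy from separated molecules would add the entropic cost of bringing two molecules together. The forecaster concluded that the barrier in free energy would be the electronic one plus that cost. Where on the path should the saddle point lie? A reactive dipole and a strongly exergonic ring formation should place the transition state early. Both forming bonds should then still be long. The forecaster expected S2-C9 to be the longer of the two because of the larger covalent radius of sulfur. It reasoned that an uneven advance of the two bonds would stretch S2-C9 further.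

Now the calculation. The path runs in one stage. Let us take the lengths one at a time. We start at the carbon end of the new ring, where the optimised saddle point has a C1-C6 distance of 2.23 Å at the transition state. The forecast of 2.20 Å for C1-C6 turned out 0.03 Å too short, which counts as a hit. The sulfur end of that structure shows an S2-C9 distance of 2.86 Å. The forecast of 2.75 Å for S2-C9 turned out 0.11 Å too short, which counts as a hit. Now the finished ring, which carries a C1-C6 distance of 1.52 Å at the product end of the path and an S2-C9 distance of 1.88 Å.

For a second ruler we take the bond orders: by bond order is meant the Wiberg bond order in the IAO basis, by charge the IAO charge, at B3LYP-D3(BJ)/def2-SVP. The saddle point carries a bond order of 0.29 for C1-C6 at the transition state and a bond order of 0.21 for S2-C9. Of the old multiple bonds, the structure retains a bond order of 2.12 for C1-N8 and a bond order of 1.62 for C6-C9. C1-C6 has made 29% of its change in bond order, and S2-C9 has made 23% of its change in bond order. On average the two forming bonds stand at 26% of their change in bond order, with a synchronicity of 0.87 at the transition state. As for its place along the path, the blind forecast that the transition state would be early holds: this is an early transition state.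

What do the frontier orbitals of the two partners look like? Partner A brings the HOMO of partner A at -5.7 eV at B3LYP-D3(BJ)/def2-SVP and the LUMO of partner A at -1.9 eV at B3LYP-D3(BJ)/def2-SVP. Partner B brings the HOMO of partner B at -6.7 eV at B3LYP-D3(BJ)/def2-SVP and the LUMO of partner B at 0.5 eV at B3LYP-D3(BJ)/def2-SVP. The gap from the HOMO of partner B to the LUMO of partner A at B3LYP-D3(BJ)/def2-SVP, 4.8 eV, is smaller than the gap from the HOMO of partner A to the LUMO of partner B at B3LYP-D3(BJ)/def2-SVP, 6.2 eV. Back at the saddle point, partner A has taken up 0.03 e of charge at the transition state, and partner B has given up 0.03 e of charge at the transition state.

Now we need energies, and with them the ground rules: here the level is PBE0-D3(BJ)/def2-TZVP//B3LYP-D3(BJ)/def2-SVP in the gas phase, energies are told in free energy (low modes after Grimme, 1 atm) and a barrier is measured from the separated molecules, save where something else is named. What separates the two ends of the path? The calculation has a reaction energy of -33.2 kcal/mol in free energy (low modes after Grimme, 1 atm) between the separate, relaxed molecules of the two sides at PBE0-D3(BJ)/def2-TZVP//B3LYP-D3(BJ)/def2-SVP in the gas phase. Then comes the question of height. Each partner has to distort out of its relaxed shape to reach the saddle point, and here the electronic distortion energy of partner B at B3LYP-D3(BJ)/def2-SVP in the gas phase, 6.5 kcal/mol, is smaller than that of partner A, 14.5 kcal/mol. The 14.5 kcal/mol of electronic energy to distort partner A, the 6.5 kcal/mol of electronic energy to distort partner B and the electronic interaction energy of -15.0 kcal/mol between them add up to the barrier of 6.0 kcal/mol in electronic energy above the separated molecules at B3LYP-D3(BJ)/def2-SVP in the gas phase. We still owe the board one number, the climb itself. The last figure we write up is a 21.8 kcal/mol barrier in free energy (low modes after Grimme, 1 atm) above the separated molecules at PBE0-D3(BJ)/def2-TZVP//B3LYP-D3(BJ)/def2-SVP in the gas phase. The blind forecast of 22.0 kcal/mol for the barrier in free energy (low modes after Grimme, 1 atm) above the separated molecules at PBE0-D3(BJ)/def2-TZVP//B3LYP-D3(BJ)/def2-SVP in the gas phase turned out 0.2 kcal/mol too high, which counts as a hit.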